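`Cl[C:9]#[CH:1].C[B:3](Cl)[Cl:6]`

Study notes on one step. C9 carries a chlorine and C1 a hydrogen, and these two carbons are the ends of a triple bond. B3 carries a methyl group and two chlorines, one of which is Cl6. The step as drawn: `Cl[C:9]#[CH:1].C[B:3](Cl)[Cl:6]>>C[B:3](Cl)/[CH:1]=[C:9](/Cl)[Cl:6]`. The step drawn here, read from left to right, is a haloboration of an alkyne, boron and the halogen adding to one side over four centres. On the left stand two molecules, the terminal chloroalkyne `[CH:1]#[C:9]Cl` and the methyl dichloroborane `C[B:3](Cl)[Cl:6]`. On the right stands one molecule, the alkene `C[B:3](Cl)[CH:1]=[C:9](Cl)[Cl:6]`. New on the product side are C1-B3 and C9-Cl6, and B3-Cl6 is gone: Cl6 passes from B3 to C9. The carbon-carbon link between C1 and C9, triple on the left, is drawn double on the right. In the product, C9 bears two chlorines and C1 bears its hydrogen and the boron. B3 there has three neighbours: C1, the methyl carbon and one chlorine.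

The energies are electronic, in the gas phase; both levels are run on one set of geometries, from B3LYP-D3(BJ)/def2-SVP; each reaction energy is taken between the separate, relaxed molecules of the two sides. From M06-2X/def2-TZVP to ωB97M-V/def2-TZVP this step's reaction energy goes from -20.4 kcal/mol to -22.0 kcal/mol; the shift is -1.6 kcal/mol. For this class (62 counted steps), the shift has its median at -1.2 kcal/mol; -1.7 kcal/mol to -0.5 kcal/mol holds eight of ten; among those counted, this step lies inside that span. With a further step of this class in hand, its reaction energy at M06-2X/def2-TZVP less 1.2 kcal/mol stands for the one at ωB97M-V/def2-TZVP, usually to within 0.7 kcal/mol (how far the span above reaches from its median); what the margin covers is the shift's spread among the counted steps, not the error of either level. This step by the rule: -20.4 kcal/mol less 1.2 kcal/mol comes to -21.6 kcal/mol; the value computed at ωB97M-V/def2-TZVP is -22.0 kcal/mol; the difference, 0.4 kcal/mol, is inside the margin.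

How often such an estimate holds was counted on some computed cases of the class; for further cases it may hold less often.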